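The step as drawn is `[C@H]12C([C:6]([C@H]([C@@H]1O)CC1CC[C@@H]3C(CCC[C@@]3(C)C=12)(C)C)=[CH2:1])=O.F[C:8](F)F>>C1(C)(C)CCC[C@@]2(C)C3=C(CC[C@@H]21)C[C@H]1[C@@H]([C@@H]3C([C:6]1[CH2:1][C:8](F)(F)F)=O)O`. In the substrate, C1 is a methylene carbon with two hydrogens, joined by a double bond to C6. C6 is a ring atom. One of its ring neighbours is a carbonyl carbon, and the other is a ring carbon with one hydrogen, whose own neighbour bears a hydroxyl group. C8 is the carbon of the trifluoromethyl radical and carries three fluorine atoms.

What happens here is an addition of a carbon radical to the unsubstituted end of an alkene that bears a carbonyl group.

What has to change in the bonds? C1-C8 forms, and C1-C6 becomes a single bond. No bond is drawn as breaking. In the product, C1 is a methylene group between C6 and the trifluoromethyl group, and C6 carries the unpaired electron beside the carbonyl group.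

How far apart are C1 and C8 at the saddle point, and how long is C1-C6 there? The computed structure shows C1-C8 measuring 2.49 Å in the transition state, with C1-C6 measuring 1.33 Å at the saddle point.

What are the lengths on either side of that structure? The alkene bond shows C1-C6 of length 1.32 Å at the path's start, and a C1-C6 distance of 1.48 Å at the product end of the path. The new bond has C1-C8 at 1.52 Å in the path's last minimum.

Now the energies. For these, counting starts at the partners' complex, with gas-phase electronic energy. Both geometries and energies rest on OrbMol v2 (a neural network potential).

What is the barrier? This step has a barrier that comes to 2.4 kcal/mol. A single conformer and arrangement of the partners was followed, and a lower one may exist.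

And where does the step finish in energy? The calculation arrives at a reaction energy of -43.3 kcal/mol between the two end minima. The potential imitates ωB97M-V in def2-TZVPD.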